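`[C@H:9]1([c:8]2c3cc(OC)ccc3oc(=O)[cH:3]2)NNC(N1)=O.C1(c2ccccc2C([N:1]1[O:7])=O)=O`

The forecaster thought of C9 straight away on seeing this drawing: `[C@H:9]1([c:8]2c3cc(OC)ccc3oc(=O)[cH:3]2)NNC(N1)=O.C1(c2ccccc2C([N:1]1[O:7])=O)=O>>COc1cc2c(oc([cH:3][c:8]2[C:9]2NNC(N2)=O)=O)cc1.O=C1[N:1](C(=O)c2c1cccc2)[OH:7]`. In kind, the step is a hydrogen atom transfer to the phthalimide N-oxyl radical. The forecaster had the structures, the bonds that change, the method and the questions, and no number.

To the forecaster, C9 looked like an unusually activated site. It reasoned that the two nitrogen atoms on C9 could donate their lone pairs into the new radical centre. The forecaster argued that the radical could also spread through C8 and C3 into the conjugated double bond of the lactone. The forecaster concluded that the bond from C9 to H9 should be weak, weaker than one at an ordinary benzylic position. It thought some of this help might be lost at the saddle point if the two rings twisted out of line. The new H9-O7 bond should be fairly strong, so the step should give off energy. The forecaster judged the oxygen radical to be electrophilic and expected it to suit the electron-rich carbon through polar effects. The forecaster reasoned that the energy given off and this polar match should bring the barrier below the usual one for such oxyl radicals. Because the step should give off energy, the forecaster expected a somewhat early transition state. H9 should sit closer to C9 than to O7 there, with both bonds stretched.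

As a synthetic chemist I first read the drawing the plain way. The ring that holds C9 has five atoms: C9, three nitrogen atoms and a carbonyl carbon. C9 is also bonded to C8 of the lactone ring, and C3 is the neighbour of C8 in that ring. In the products the former H9 sits on O7, and C9 carries no hydrogen. Two things matter to me now: what the step costs, and what the bonds look like at the transition state.

OrbMol v2 (a neural network potential) yielded both energies and geometries. The potential was built to copy ωB97M-V/def2-TZVPD. Electronic energies were corrected by a small network taught on related steps at the potential's target DFT level. Gas-phase electronic energy is meant, counted from the two partners' complex.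

On the energy side, the step comes with a -16.7 kcal/mol reaction energy, between the two end minima, where the products remain together as one complex. Reaching the transition state means facing an 18.9 kcal/mol barrier. The blind forecast of 7.0 kcal/mol for the barrier lay 11.9 kcal/mol too low. Just one starting arrangement and conformer of the partners was followed.

Now the bonds around the reacting atoms, starting at the radical oxygen. On the phthalimide oxyl the computation finds N1-O7 measuring 1.25 Å in the path's first minimum, N1-O7 measuring 1.32 Å at the transition state and N1-O7 measuring 1.36 Å at the path's product end. The link between the lactone ring and C9 comes with C8-C9 of length 1.51 Å at the start of the path, C8-C9 measuring 1.50 Å at the saddle and C8-C9 measuring 1.39 Å at the path's end. Inside the lactone ring the computed geometries carry C3-C8 measuring 1.34 Å at the reactant end of the path, C3-C8 measuring 1.34 Å at the saddle and C3-C8 measuring 1.39 Å at the product end of the path.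

That leaves the two bonds that hold H9. The breaking bond comes with C9-H9 of length 1.10 Å at the path's reactant end and C9-H9 measuring 1.27 Å at the saddle point. The guess of 1.24 Å for C9-H9 lay 0.03 Å too short. The forming bond has H9-O7 at 0.98 Å in the path's last minimum and H9-O7 measuring 1.34 Å at the saddle point. The forecast of 1.32 Å for H9-O7 was 0.02 Å too short. Zero-point energy is not part of the electronic energies, and a hydrogen moves in this step. The drawing leaves out a hydrogen bond from a hydrogen on nitrogen that stays on its atom to a carbonyl oxygen (two bonds from N1), present at the end. The drawing leaves out a hydrogen bond from the former H9 to a bridging oxygen, present at the end. Not drawn is a hydrogen bond at the transition state, from a hydrogen on nitrogen of the substrate that stays on its atom to a carbonyl oxygen of the phthalimide oxyl (two bonds from N1).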